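The bonds to be made and broken are named by the atom labels of the step `Cl[C:3]#[N+:9][O-:1].FC(F)[C:6](C(F)(F)F)=[O:2]>>FC(F)[C@:6]1(C(F)(F)F)[O:1][N:9]=[C:3](Cl)[O:2]1`. The step drawn here, read from left to right, is a 1,3-dipolar cycloaddition of a nitrile oxide to a carbonyl group. C3-O2 and O1-C6 are the two new bonds, and no pair of atoms bonded on the left side is parted on the right. The left side holds two molecules. The nitrile oxide `Cl[C:3]#[N+:9][O-:1]` is a linear chain as drawn: C3 carries chlorine and is triple-bonded to N9, N9 bears a positive formal charge, and the terminal oxygen O1 bears a negative one. The ketone `FC(F)[C:6](C(F)(F)F)=[O:2]` has its carbonyl group at C6 and O2, and C6 carries a difluoromethyl group and a trifluoromethyl group. The right side holds one molecule, `FC(F)[C@:6]1(C(F)(F)F)[O:1][N:9]=[C:3](Cl)[O:2]1`, which is drawn with no formal charges. Its five-membered ring runs through C6, O1, N9, C3 and O2. In this ring C3-O2 joins the nitrile carbon to the carbonyl oxygen, and O1-C6 joins the oxide oxygen to the carbonyl carbon. O2-C6 drops to a single bond. C3-N9 is drawn as a triple bond in the nitrile oxide and as a double bond in the product. C6, a carbonyl carbon in the ketone, is a stereocentre in the product, and the drawing gives it one configuration. Each reaction energy is the difference between the separate, relaxed molecules of the two sides: what the product side has, less what the reactant side has; in this class two molecules become one; the level is B3LYP-D3(BJ)/def2-SVP in the gas phase, for geometries and harmonic frequencies too. A correction of +3.3 kcal/mol leads from this step's reaction energy of -45.0 kcal/mol in electronic energy to -41.7 kcal/mol with zero-point energy. The correction is a change in zero-point energy, the energy that every vibration keeps even at absolute zero: where two molecules join, part of their translation and rotation turns into new vibrations, which add to the product side's zero-point energy. Over 22,029 computed steps of every class in which two molecules become one (up to 28 non-hydrogen atoms), the corrections have their median at +4.5 kcal/mol; +3.4 kcal/mol to +5.6 kcal/mol holds four in five; so a step of no known class is estimated by its electronic reaction energy plus 4.5 kcal/mol, with 1.1 kcal/mol as the margin. That count is mostly of cycloadditions, though, and a whole class of any kind can lie outside its margin. Set apart as this class, 73 counted steps show a median correction of +3.8 kcal/mol, with +3.1 kcal/mol to +4.8 kcal/mol for four in five; this step lies inside that range. The class's rule gives a further step's reaction energy with zero-point energy as its electronic reaction energy plus 3.8 kcal/mol, give or take 1.0 kcal/mol, as far as that range reaches from the median; it is the correction's spread that the margin measures: how accurate the reaction energy is at this level is another matter. This step by the coarser rule: -40.5 kcal/mol, against -41.7 kcal/mol from the calculation, a gap of 1.2 kcal/mol, outside that rule's margin of 1.1 kcal/mol. The class's rule, worked likewise: -45.0 kcal/mol plus 3.8 kcal/mol gives -41.2 kcal/mol, 0.5 kcal/mol from the computed -41.7 kcal/mol, inside the class's margin of 1.0 kcal/mol; the nearer estimate is the class's. With the geometries unchanged, a better level, ωB97M-V/def2-TZVP, gives this step an electronic reaction energy of -52.7 kcal/mol.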